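Take a look at the structures as drawn. You have `[NH:2]=[CH2:3]`, with a carbon-nitrogen double bond between N2 and C3, and it meets `C[C:5](=O)[OH:4]` in the hydrogen member and `C[C:5](=O)[O:4]O` in the hydroxy member. In both of these acyl compounds C5 carries a methyl group and a carbonyl oxygen, and O4 sits on C5. What has been changed? Just the group on O4: a hydrogen in one member, a hydroxy group in the other. And where does that group sit relative to the reacting atoms? Right on one of them. O4 loses one bond and gains another: C5-O4 breaks and C3-O4 forms, while N2-C5 forms and C3-N2 drops to a single bond. At the transition state the reacting atoms form a ring of four atoms.

What should you expect from that change? The forecaster reasoned that an oxygen on O4 would leave the C5-O4 bond weaker and readier to break, and that C5 would become more electrophilic. It argued that repulsion between adjacent lone pairs would make O4 a more aggressive nucleophile toward C3. The forecaster concluded that both effects would point the same way. The forecaster expected the hydroxy member to have the lower barrier. It guessed a size for the gap too.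

The level is ωB97M-V/def2-TZVP//B3LYP-D3(BJ)/def2-SVP in the gas phase and the energies are given in electronic energy, unless something else is named; a barrier is counted from the complex of the two partners. The blind forecast that the hydroxy member would have the lower barrier holds: the barrier in electronic energy above the complex of the two partners at ωB97M-V/def2-TZVP//B3LYP-D3(BJ)/def2-SVP in the gas phase for the hydrogen member, 53.2 kcal/mol, is higher than that for the hydroxy member, 44.4 kcal/mol. On the size of the gap, the blind forecast of 4.0 kcal/mol for the gap by which the hydroxy member would lie below the other, both barriers taken in electronic energy above the complex of the two partners at ωB97M-V/def2-TZVP//B3LYP-D3(BJ)/def2-SVP in the gas phase, came out 4.8 kcal/mol too small. Going from one member to the other, the barrier in electronic energy above the complex of the two partners at ωB97M-V/def2-TZVP//B3LYP-D3(BJ)/def2-SVP in the gas phase of the hydroxy member lies 8.8 kcal/mol below that of the hydrogen member.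

Now, what does each bond do at the transition state? For this comparison, the bond orders are of Wiberg's kind, in the IAO basis, at B3LYP-D3(BJ)/def2-SVP. Start with the bond at the changed atom, C5-O4: the share of its change in bond order that C5-O4 has made at the transition state of the hydroxy member, 63%, is larger than that at the transition state of the hydrogen member, 51%. Then comes C3-O4, the other bond at O4: the share of its change in bond order that C3-O4 has made at the transition state of the hydroxy member, 29%, is smaller than that at the transition state of the hydrogen member, 35%. Then N2-C5, at the acyl carbon: the share of its change in bond order that N2-C5 has made at the transition state of the hydroxy member, 66%, is larger than that at the transition state of the hydrogen member, 46%. Stepping back to the whole set, the mean share of their change in bond order that the three forming and breaking bonds have made at the transition state of the hydrogen member, 44%, is smaller than that at the transition state of the hydroxy member, 53%.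

How do the bonds stand within each member? In the hydrogen member, at the transition state of the hydrogen member, C3-O4 is less advanced than C5-O4. In the hydroxy member, at the transition state of the hydroxy member, N2-C5 is further along than C3-O4, and at the transition state of the hydroxy member, N2-C5 and C5-O4 are about equally far along. There too, at the transition state of the hydroxy member, C3-O4 is less advanced than C5-O4. Where on the path do you find the saddle point? The transition state is central in both members.

How evenly do the bonds change? The synchronicity at the transition state of the hydrogen member, 0.89, is larger than that at the transition state of the hydroxy member, 0.77. And where does the step end? The reaction energy in electronic energy between the minima at the two ends of the path at ωB97M-V/def2-TZVP//B3LYP-D3(BJ)/def2-SVP in the gas phase for the hydrogen member, -16.7 kcal/mol, is higher than that for the hydroxy member, -17.8 kcal/mol.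

Does the barrier go along with the share of its change that C5-O4 has made at the transition state?

In this pair the lower barrier in electronic energy above the complex of the two partners at ωB97M-V/def2-TZVP//B3LYP-D3(BJ)/def2-SVP in the gas phase goes with the larger share of its change in bond order that C5-O4 has made at the transition state.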